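`C[C:3]1(C)[C:9](=O)[O:5][C@H:7]1c1ccc([N+](=O)[O-])cc1`

The question is what separates the barrier of the step below in two kinds of calculation, where that step stands among its class, and what to allow for on a next step of the class.

C3 carries two methyl groups, C7 carries one hydrogen and a phenyl ring with a nitro group in the para position, and C9 carries a carbonyl oxygen. The reaction as drawn is `C[C:3]1(C)[C:9](=O)[O:5][C@H:7]1c1ccc([N+](=O)[O-])cc1>>C[C:3](C)=[CH:7]c1ccc([N+](=O)[O-])cc1.O=[C:9]=[O:5]`. As drawn, from left to right, this step is a loss of carbon dioxide from a beta-lactone ([2+2] cycloreversion to an alkene).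

The reactant `C[C:3]1(C)[C:9](=O)[O:5][C@H:7]1c1ccc([N+](=O)[O-])cc1` is a lactone with a four-membered ring. Going around that ring, C3 is bonded to C9, C9 to O5, O5 to C7, and C7 back to C3. C3 bears no hydrogen: its four neighbours are the two methyl carbons, C7 and C9. C7 is the one stereocentre as drawn, and it stands next to the ring oxygen O5 and the aryl ring. The nitro group sits on the aryl carbon opposite the one bonded to C7, outside the set of atoms that change bonds.

Two bonds break, on opposite sides of the ring: C3-C9 and C7-O5. C3-C7 rises to a double bond, and O5-C9 rises to a double bond. The new alkene `C[C:3](C)=[CH:7]c1ccc([N+](=O)[O-])cc1` has C3 bearing its two methyl groups and C7 bearing its hydrogen and aryl ring, with the stereocentre gone. The new molecule `O=[C:9]=[O:5]` holds C9 between O5 and the former carbonyl oxygen.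

On geometries from B3LYP-D3(BJ)/def2-SVP throughout: electronic energies in the gas phase, with barriers from the reactant at its lowest located minimum. This step's barrier is 46.4 kcal/mol at M06-2X/def2-TZVP and 45.7 kcal/mol at ωB97M-V/def2-TZVP: it moves by -0.7 kcal/mol. For that change the class's median is -0.6 kcal/mol over 166 steps computed alike; eight of ten lie between -1.2 kcal/mol and 0.0 kcal/mol; this step lies inside that span. In eight of ten or more of these steps the class's median, added to the barrier at M06-2X/def2-TZVP, gave the barrier at ωB97M-V/def2-TZVP to within 0.6 kcal/mol: on a next step of the class computed alike allow for that much. For this step too the sum came within the allowance: 45.8 kcal/mol, 0.1 kcal/mol from its barrier at ωB97M-V/def2-TZVP.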